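We start at the whiteboard with the bonds that change, read straight off `CC(C)[S@@:1]([CH2:9][CH:8]=[CH2:4])=[O:2]>>CC(C)[S:1][O:2][CH2:4][CH:8]=[CH2:9]`. On the left we have an allyl isopropyl sulfoxide, on the right the allyl sulfenate ester with the isopropyl group still on sulfur. As drawn, C4-O2 forms and C9-S1 breaks, while the allyl double bond changes ends; the reacting atoms close a ring of five atoms at the transition state.

Atom by atom, the IAO charge, at B3LYP-D3(BJ)/def2-SVP, in e at the reactant end of the path, then at the transition state, then at the product end: C4 -0.27, -0.17, -0.04; C8 -0.14, -0.18, -0.14; C9 -0.37, -0.27, -0.28; S1 1.00, 0.64, 0.29; O2 -0.87, -0.69, -0.51. S1 is the sulfoxide sulfur, holding the isopropyl group, the allyl methylene and the oxygen, and among the labelled atoms S1 has become more negative by 0.36 e on the way to the transition state, more than any other. O2 is the oxygen on that sulfur, with no carbon neighbour on the left side of our drawing, and the largest shift toward positive charge among the labelled atoms on the way to the transition state is O2's: 0.18 e.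

Once more in the order reactant end of the path, transition state, product end, the bonds that change have these Wiberg orders (IAO basis, at B3LYP-D3(BJ)/def2-SVP): C4-O2 0.02, 0.35, 0.94; C9-S1 0.83, 0.36, 0.00; C8-C9 1.05, 1.46, 1.97; C4-C8 1.95, 1.49, 1.02; S1-O2 1.20, 1.17, 0.90. C9-S1 ties the allyl methylene to sulfur, C4-O2 ties the terminal vinyl carbon to oxygen, and among the bonds that form or break the one furthest along at the transition state is C9-S1, which breaks, at 57% of its change in bond order; the one least far along is C4-O2, which forms, at 36%. A synchronicity of 1 would mean that the bonds that form or break (C4-O2 and C9-S1) have all gone through the same share of their change in bond order at the transition state; it is 0.78, and the bonds that only change their order are not counted in it. The Wiberg orders of an atom's own changing bonds, summed at the reactant end of the path, then at the transition state, then at the product end: S1 (C9-S1 and S1-O2): 2.03, 1.53, 0.90, with a value at the transition state that is neither its lowest nor its highest by as much as 0.10; O2 (C4-O2 and S1-O2): 1.22, 1.52, 1.84, with a value at the transition state that is neither its lowest nor its highest by as much as 0.10.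

For the passage of the allyl group from sulfur to oxygen, the calculation gives us a 27.4 kcal/mol barrier in electronic energy above the reactant at its lowest located minimum at ωB97M-V/def2-TZVP//B3LYP-D3(BJ)/def2-SVP in the gas phase.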